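`O=[C:7]1[CH2:8]/[C:1](=C\c2ccoc2)[O:5]1`

The bonds that have to break are C8-C7 and O5-C1, in the reaction `O=[C:7]1[CH2:8]/[C:1](=C\c2ccoc2)[O:5]1>>O=[C:7]=[O:5].C(c1ccoc1)=[C:1]=[CH2:8]`. The step drawn here, read from left to right, is a loss of carbon dioxide from a 4-alkylidene beta-lactone to an allene. The reactant `O=[C:7]1[CH2:8]/[C:1](=C\c2ccoc2)[O:5]1` is a four-membered ring of C1, C8, C7 and O5. C7 is the carbonyl carbon of the lactone: it carries an exocyclic oxygen by a double bond and is joined to O5 and C8 by single bonds. C8 is a methylene group between C7 and C1. C1 is bonded to O5 and C8 in the ring and bears an exocyclic double bond to a carbon with one hydrogen; that carbon carries a furan ring, attached through a ring carbon that has no bond to the furan oxygen. The product side consists of two separate molecules. Carbon dioxide `O=[C:7]=[O:5]` is made up of C7, O5 and the former carbonyl oxygen, and C7-O5 rises to a double bond. The allene `[CH2:8]=[C:1]=Cc1ccoc1` holds C8, C1 and the furan-bearing carbon in a chain of three atoms with C1 at its centre, and C8-C1 rises to a double bond. C8 is a terminal methylene end of this chain, and the furan ring stands on the opposite end. No pair of atoms that was apart in the reactant is bonded in the products. All energies are electronic energies in the gas phase; reaction energies are differences between the separate, relaxed molecules of the two sides; only the level of the energy changes: the geometries are those of B3LYP-D3(BJ)/def2-SVP. The reaction energy of this step is -2.2 kcal/mol at B3LYP/def2-SVP, 1.1 kcal/mol at B3LYP-D3(BJ)/def2-SVP; that is a shift of +3.3 kcal/mol; so the reaction energy changes sign with the level. Over 60 counted steps of this class, the median shift is +3.3 kcal/mol, with eight of ten between +2.9 kcal/mol and +4.5 kcal/mol; this step, one of those counted, lies inside that span. As to a further step of the class, the class's rule gives its reaction energy at B3LYP-D3(BJ)/def2-SVP as the one at B3LYP/def2-SVP plus 3.3 kcal/mol, usually to within 1.2 kcal/mol, that span's farthest reach from its median; the margin tells how well the one level can stand in for the other in this class, not how accurate either is. Worked on this step, -2.2 kcal/mol plus 3.3 kcal/mol makes 1.1 kcal/mol: the value at B3LYP-D3(BJ)/def2-SVP, to the tenth.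

How often such an estimate holds was counted on some computed cases of the class; for further cases it may hold less often.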